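Notes to self on the fragmentation of `NCCC(N)=O` into `C=CN` and `NC=O`. What the forecaster could see: the drawn structures, the list of bonds that change, and the method and medium that were to be used. What it could not see: any energy, any length, any bond order. The labelled reaction is `N[C:7](=O)[CH2:8][CH2:1]N>>N[CH:1]=[CH2:8].N[CH:7]=O`.

Reading the drawing. C1 carries an amino group and the hydrogen H1. C8 is the methylene carbon next to it, and C7 is the amide carbon. C7-H1 forms, C1-H1 breaks and C8-C7 breaks. C8-C1 rises to a double bond. The reacting atoms H1, C1, C8 and C7 form a ring of four atoms at the transition state.

Now the forecast. The forecaster reasoned that a hydrogen transfer inside such a small ring would be costly, because the hydrogen has to bridge two carbons that are themselves drifting apart. It thought that the orbital overlap in the ring would be poor. The forecaster argued that the amino group on C1 should help as H1 leaves with hydride character, and that the amide carbon should be a reasonable acceptor for it. Even with that help, the forecaster expected the step to stay expensive.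

On geometry, the forecaster expected C8-C7 to be stretched well beyond a normal single bond, because the bond should be mostly gone before the hydrogen could be shared. The forming C7-H1 bond was expected to be long but clearly engaged. With the carbon-carbon bond well broken and the hydrogen shared roughly evenly, the forecaster judged that the transition state should be central.

Now the computed side, geometry to begin with. The saddle point is characterised by a single imaginary frequency of 828i cm-1. For the new bond to hydrogen the optimised structure has C7-H1 measuring 1.28 Å at the transition state, to be set against C7-H1 measuring 1.12 Å at the product end of the path. The blind forecast of 1.45 Å for C7-H1 at the transition state is 0.17 Å longer than the calculated value. The old bond to hydrogen starts with C1-H1 measuring 1.11 Å at the reactant end of the path and shows C1-H1 measuring 1.82 Å at the transition state. Next the carbon-carbon bond: the path begins with C8-C7 measuring 1.53 Å at the reactant end of the path, and the saddle point has C8-C7 measuring 1.58 Å at the transition state. As to that distance, the forecast of 2.15 Å for C8-C7 is 0.57 Å longer than the calculated value.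

A look at the motion along the imaginary mode: of the stretching of the three forming and breaking bonds in the imaginary mode, C1-H1 makes up 68%. Beside it, of the stretching of the three forming and breaking bonds in the imaginary mode, C8-C7 makes up 2%.

How far has each bond come? A note on definitions: the charges are IAO charges and the bond orders are of Wiberg's kind, in the IAO basis, at B3LYP-D3(BJ)/def2-SVP. For the hydrogen, C1-H1 has covered 80% of the way to its product bond order at the transition state, and C7-H1 has covered 71% of the way to its product bond order. The hydrogen has thus moved further towards C7 than in the roughly even sharing that was forecast. For the skeleton, C8-C7 has covered 10% of the way to its product bond order. Regarding the sequence, along the path C1-H1 changes before C8-C7, and along the path C1-H1 and C7-H1 change together. The forecast that C8-C7 would be mostly gone before the hydrogen could be shared does not hold. Averaged over the set, the three forming and breaking bonds have made 54% of their change in bond order on average at the transition state. Where the saddle point sits on the path: the blind forecast that the transition state would be central holds: the saddle point is central.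

The charges on the migrating hydrogen: the calculation has 0.11 e on H1 at the reactant end of the path and -0.02 e on H1 at the transition state. On its old carbon there is -0.12 e on C1 at the reactant end of the path and then 0.11 e on C1 at the transition state.

Finally the energies. Convention for these notes: barriers are counted from the minimum at the reactant end of the path; unless something else is named they are given in electronic energy, in the gas phase, at M06-2X/def2-TZVP//B3LYP-D3(BJ)/def2-SVP. From end to end the step has a reaction energy of 23.1 kcal/mol in electronic energy between the minima at the two ends of the path at M06-2X/def2-TZVP//B3LYP-D3(BJ)/def2-SVP in the gas phase. The climb to the saddle point comes out as a barrier of 81.4 kcal/mol in electronic energy above the minimum at the reactant end of the path at M06-2X/def2-TZVP//B3LYP-D3(BJ)/def2-SVP in the gas phase. The blind forecast of 68.0 kcal/mol for the barrier in electronic energy above the minimum at the reactant end of the path at M06-2X/def2-TZVP//B3LYP-D3(BJ)/def2-SVP in the gas phase lies 13.4 kcal/mol under the calculated value.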